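Which bonds change in the step `C1N(c2c(cc3c(O)c(C[N:3](CCN(C)C)CCC[CH2:6][Br:1])cnc3n2)F)CCC1>>C1[N+:3](CCN(C)C)([CH2:6]CC1)Cc1cnc2nc(N3CCCC3)c(cc2c1O)F.[Br-:1]`, what do they look like at the saddle point, and how large is the barrier?

N3-C6 forms and C6-Br1 breaks. As drawn, the step is a displacement of bromide by an amine of the same chain, which closes a ring. In the reactant, N3 is a neutral amine nitrogen with three carbon groups on it: a chain that ends in a dimethylamino group, the four-carbon chain that carries the bromine, and a methylene group joined to the fused bicyclic ring. That fused ring bears a hydroxyl group, a fluorine and a pyrrolidine ring. C6 is the methylene carbon at the terminus of the four-carbon chain, and it holds Br1. The product holds a new five-membered ring with a positively charged nitrogen in it, and a bromide ion stands apart from it.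

The optimised reactant has C6-Br1 at 1.96 Å at the reactant end of the path. What lengths do the two bonds take at the saddle point? The calculation finds lengths of 2.14 Å for N3-C6 and 2.44 Å for C6-Br1 in the transition structure, next to N3-C6 measuring 1.54 Å at the end of the path.

Here the Wiberg bond orders were computed with GFN2-xTB. What bond orders go with those two lengths at the saddle point? The computed structure has a bond order of 0.27 for N3-C6 at the saddle point and a bond order of 0.59 for C6-Br1.

Now the energies. OrbMol v2 (a neural network potential) produced both geometries and energies. A word on what they mean: the scale is gas-phase free energy (298 K, 1 atm, low modes after Grimme), from the minimum on the reactant side, except where stated. How high is the barrier for this step? The climb comes out as a barrier of 20.1 kcal/mol. And where does the step come out? Its balance is a -4.3 kcal/mol reaction energy between the path's two minima, where the products remain together as an ion pair. The path was followed from one initial conformer. The potential aims to copy ωB97M-V/def2-TZVPD.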